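The question: which bonds have to be made and which given up in `COC[C:6]#[N+:5][S-:9].CC(C)(C)[C:2]#[CH:3]>>COC[c:6]1[n:5][s:9][c:2](C(C)(C)C)[cH:3]1`, and what stands on each side of this step?

The step drawn here, read from left to right, is a 1,3-dipolar cycloaddition of a nitrile sulfide to an alkyne.

C6-C3 and S9-C2 are the two bonds to be made, and both are new on the product side. No pair of bonded atoms comes apart, yet no triple bond is left in the product: C6-N5 and C3-C2 stand there as ring bonds between the same atoms. On the left, the nitrile sulfide `COC[C:6]#[N+:5][S-:9]` has the chain C6, N5, S9, with a triple bond from C6 to N5, a formal positive charge on N5 and a formal negative charge on S9. C6 bears a methoxymethyl group, joined through its methylene carbon. The alkyne `CC(C)(C)[C:2]#[CH:3]` is a terminal one: C3 carries a hydrogen, and C2 carries a tert-butyl group. On the right stands a single molecule, the isothiazole `COC[c:6]1[n:5][s:9][c:2](C(C)(C)C)[cH:3]1`, which has no formal charges. Its five-membered ring runs C6, N5, S9, C2, C3 and back to C6, with nitrogen and sulfur as neighbours.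

Both levels are run on one set of geometries, from B3LYP-D3(BJ)/def2-SVP; all energies are electronic energies in the gas phase; by reaction energy is meant the difference between the separate, relaxed molecules of the two sides.

This step's reaction energy is -75.1 kcal/mol at B3LYP/def2-SVP and -84.2 kcal/mol at B3LYP-D3(BJ)/def2-SVP; that is a shift of -9.1 kcal/mol.

In this class, with 396 steps counted, the shift has a median of -8.8 kcal/mol, eight of ten from -10.6 kcal/mol to -7.0 kcal/mol; this step, one of those counted, lies inside that span.

With a further step of this class in hand, the reaction energy at B3LYP-D3(BJ)/def2-SVP is estimated as the one at B3LYP/def2-SVP less 8.8 kcal/mol, usually to within 1.8 kcal/mol (how far that span reaches from its median); such a margin covers the move from one level to the other and says nothing of the error left at the second.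

Worked on this step, -75.1 kcal/mol less 8.8 kcal/mol makes -83.9 kcal/mol; the calculation at B3LYP-D3(BJ)/def2-SVP has -84.2 kcal/mol, 0.3 kcal/mol away, inside the margin.

How often such an estimate holds was counted on some computed cases of the class; for further cases it may hold less often.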